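What actually happens, bond by bond, when this nitronate meets this aldehyde?

A good place to start is the drawing itself, so let us read it slowly, one partner at a time. Here is the step as drawn: `N#CC[C:4](CC#N)=[N+:1]([O-])[O-].CC[CH:8]=[O:5]>>CC[C@@H:8]([C:4](CC#N)(CC#N)[N+:1](=O)[O-])[O-:5]`. The step drawn here, read from left to right, is an addition of a nitronate to an aldehyde, the carbon-carbon step of the Henry reaction.

Take the partner on the left. C4 carries two identical arms, each a methylene group bearing a cyano group, and it is double-bonded to N1. C4 has no hydrogen on it. N1 has a positive formal charge and carries two oxygens, each drawn with a negative charge, so this species as a whole carries one negative charge.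

Now the partner on the right. C8 is the carbonyl carbon of the aldehyde: it carries an ethyl group and one hydrogen, and it is double-bonded to O5. O5 has no formal charge here.

Across the arrow, C4 has four neighbours: the two arms, N1 and C8. N1 keeps its positive charge and now carries one oxygen by a double bond and one oxygen with a negative charge. C8 holds the ethyl group, its hydrogen, O5 and C4, and O5 now carries a negative charge.

So one bond forms, C4-C8. As drawn, C4-N1 drops to a single bond, and C8-O5 drops to a single bond.

Two conventions will help us read the path. Unless something else is named, an energy here is an electronic energy at B3LYP-D3(BJ)/ma-def2-SVP (with p functions on hydrogen) in a conductor-like polarizable continuum model of dimethyl sulfoxide and a barrier is counted from the complex of the two partners; the geometries were optimised in that medium too. By bond order is meant the Wiberg bond order in the IAO basis, by charge the IAO charge.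

Now keep your eye on the pair C4 and C8. How far apart do C4 and C8 stand at a point on the way? At 26% of the stretch of the path in which the bonds change, the electronic energy at B3LYP-D3(BJ)/ma-def2-SVP (with p functions on hydrogen) in a conductor-like polarizable continuum model of dimethyl sulfoxide is 2.7 kcal/mol above the complex of the two partners, with C4-C8 at 2.53 Å (bond order 0.10).

At what point of the stretch is C4-C8 half changed? C4-C8 is half changed at 74% of the stretch of the path in which the bonds change.

Where does the transition state lie? The transition state comes at 85% of that stretch.

What do C4 and C8 show there? At 85% of the stretch of the path in which the bonds change, the electronic energy at B3LYP-D3(BJ)/ma-def2-SVP (with p functions on hydrogen) in a conductor-like polarizable continuum model of dimethyl sulfoxide is 8.3 kcal/mol above the complex of the two partners, with C4-C8 at 1.91 Å (bond order 0.54).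

For this step the calculation gives a reaction energy of 7.6 kcal/mol at B3LYP-D3(BJ)/ma-def2-SVP (with p functions on hydrogen) in a conductor-like polarizable continuum model of dimethyl sulfoxide, in electronic energy, between the minima at the two ends of the path.

How high is the barrier that the pair has to pass? The climb comes out as an 8.3 kcal/mol barrier at B3LYP-D3(BJ)/ma-def2-SVP (with p functions on hydrogen) in a conductor-like polarizable continuum model of dimethyl sulfoxide, in electronic energy, above the complex of the two partners. Beside it stands an 8.4 kcal/mol barrier at ωB97M-V/def2-TZVP//B3LYP-D3(BJ)/ma-def2-SVP (with p functions on hydrogen) in a conductor-like polarizable continuum model of dimethyl sulfoxide, in electronic energy, above the complex of the two partners.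

How far has the bond change come at the transition state? Judged by how far the bond change has come at the transition state, 70% (under 40% early, over 60% late), the transition state is late; the per cent of the stretch says where it lies on the way, which is another measure.

The path runs in one stage.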